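`CC[N:6]=[N+:3]=[N-:4].COC(=O)[C:5]#[C:7]C(F)(F)F`

An ethyl group sits on N6, a methyl ester group on C5 and a trifluoromethyl group on C7 in the reaction as drawn: `CC[N:6]=[N+:3]=[N-:4].COC(=O)[C:5]#[C:7]C(F)(F)F>>CC[n:6]1[n:3][n:4][c:7](C(F)(F)F)[c:5]1C(=O)OC`.

The step drawn here, read from left to right, is a 1,3-dipolar cycloaddition of an azide to an alkyne.

What does each molecule bring? The azide is ethyl azide, an unbranched chain of three nitrogens running N6, N3, N4, with a formal positive charge on N3 and a formal negative charge on N4. The alkyne has C5 and C7 joined by a triple bond. Its two alkyne carbons bear no hydrogen: the carbonyl carbon of the ester is bonded to C5, and the carbon with three fluorines is bonded to C7.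

Which atoms meet? The two ends of the azide chain bond to the two alkyne carbons. N6-C5 forms between the ethyl-bearing nitrogen and the ester-bearing carbon, and N4-C7 forms between the end nitrogen with no substituent and the carbon bearing the trifluoromethyl group.

What becomes of the bonds already there? C5-C7, drawn triple in the alkyne, is a ring bond in the product, and N3-N4 is a ring bond there as well.

What is new in the product? A five-membered ring of three nitrogens and two carbons, with neither formal charge left in the drawing. N6 now bears C5 beside its ethyl group, and C7 now bears N4 beside its trifluoromethyl group.

Both barriers count from the separated molecules, at B3LYP-D3(BJ)/def2-SVP in the gas phase, with geometries and harmonic frequencies of that level; in this class two molecules meet at the saddle point.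

The energy that vibrations keep at absolute zero, the zero-point energy, differs between starting point and saddle point: that difference is added to the electronic barrier.

The electronic barrier of this step, 6.4 kcal/mol, becomes 7.2 kcal/mol with zero-point energy: the correction amounts to +0.8 kcal/mol.

Over 177 counted steps of the class: a median correction of +0.7 kcal/mol, +0.5 kcal/mol to +0.9 kcal/mol for four in five; this step's correction lies inside that range.

On a further step of the class add 0.7 kcal/mol to the electronic barrier and keep a margin of 0.2 kcal/mol: that held in at least four of five counted steps.

Checked on this step itself: 7.1 kcal/mol from the rule, 7.2 kcal/mol from the calculation, a distance of 0.1 kcal/mol, inside the margin.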